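`O[C:9]1(O)[CH:2]=[N:7][O:8][NH:3]1`

Five atoms carry all the change in this step: C9, C2, N7, O8 and N3, and at the saddle point these reacting atoms form a ring of five. The starting material is `OC1(O)C=NON1`, with labels `O[C:9]1(O)[CH:2]=[N:7][O:8][NH:3]1`. C9 holds two hydroxyl groups and is bonded to C2 on one side and to N3 on the other. C2 is doubly bonded to N7, N7 is bonded to O8, and O8 is bonded to N3, which carries a hydrogen.

The whole reaction is `O[C:9]1(O)[CH:2]=[N:7][O:8][NH:3]1>>[N+:7](=[O:8])=[CH-:2].O[C:9](O)=[NH:3]`. Two bonds break: C9-C2 breaks, and N3-O8 breaks. That splits the molecule into two fragments. One fragment is `[CH-:2]=[N+:7]=[O:8]`, built from C2, N7 and O8. The other is `[NH:3]=[C:9](O)O`, in which C9 keeps both hydroxyl groups. In the drawn structures C9-N3 rises to a double bond, and O8-N7 rises to a double bond as well.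

The saddle point and the minima on both sides of it were optimised at B3LYP-D3(BJ)/def2-SVP in the gas phase. Every other level here is a single point on those geometries.

How high is the climb to this saddle point, and what does the splitting give back in energy? How far does each answer depend on the level named beside it?

A word on conventions: unless something else is named, an energy here is an electronic energy at B3LYP-D3(BJ)/def2-SVP in the gas phase, and a barrier is counted from the minimum at the reactant end of the path. For the geometry's own level the calculation gives a barrier of 28.0 kcal/mol in electronic energy above the minimum at the reactant end of the path at B3LYP-D3(BJ)/def2-SVP in the gas phase. The two fragments come out with a reaction energy of -11.8 kcal/mol in electronic energy between the minima at the two ends of the path at B3LYP-D3(BJ)/def2-SVP in the gas phase.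

Next comes the same level with its dispersion term left off, which yields a barrier of 28.2 kcal/mol in electronic energy above the minimum at the reactant end of the path at B3LYP/def2-SVP//B3LYP-D3(BJ)/def2-SVP in the gas phase. Set against the starting level, going from B3LYP-D3(BJ)/def2-SVP to B3LYP/def2-SVP//B3LYP-D3(BJ)/def2-SVP, in electronic energy in the gas phase, moves the barrier, counted from the minimum at the reactant end of the path, by 0.2 kcal/mol, which counts as about the same. The energy of the splitting is then a reaction energy of -13.9 kcal/mol in electronic energy between the minima at the two ends of the path at B3LYP/def2-SVP//B3LYP-D3(BJ)/def2-SVP in the gas phase.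

The third level in the series returns a barrier of 40.1 kcal/mol in electronic energy above the minimum at the reactant end of the path at M06-2X/def2-TZVP//B3LYP-D3(BJ)/def2-SVP in the gas phase. In the comparison, going from B3LYP-D3(BJ)/def2-SVP to M06-2X/def2-TZVP//B3LYP-D3(BJ)/def2-SVP, in electronic energy in the gas phase, raises the barrier, counted from the minimum at the reactant end of the path, by 12.1 kcal/mol. For the products the computed value is a reaction energy of -7.6 kcal/mol in electronic energy between the minima at the two ends of the path at M06-2X/def2-TZVP//B3LYP-D3(BJ)/def2-SVP in the gas phase.

The fourth level has a barrier of 40.0 kcal/mol in electronic energy above the minimum at the reactant end of the path at ωB97M-V/def2-TZVP//B3LYP-D3(BJ)/def2-SVP in the gas phase. Its products lie at a reaction energy of -3.9 kcal/mol in electronic energy between the minima at the two ends of the path at ωB97M-V/def2-TZVP//B3LYP-D3(BJ)/def2-SVP in the gas phase. As for the shift, going from B3LYP-D3(BJ)/def2-SVP to ωB97M-V/def2-TZVP//B3LYP-D3(BJ)/def2-SVP, in electronic energy in the gas phase, raises the barrier, counted from the minimum at the reactant end of the path, by 12.0 kcal/mol.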